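In `C[BH-:9](C)[N+:6](c1ccc(Br)cc1)=[CH2:4]>>C[B:9](C)[N:6](c1ccc(Br)cc1)[CH3:4]`, the bond H9-C4 has to form and the bond B9-H9 has to break. As drawn, B9 carries two methyl groups and H9, and it bears a formal negative charge. N6 carries a para-bromophenyl group and bears a formal positive charge, and it is joined to B9 and doubly bonded to the methylene carbon C4. Once H9 has reached C4, that carbon is a methyl group on N6, C4-N6 drops to a single bond, and both formal charges are gone from the drawing. As drawn, from left to right, this step is a hydride shift from boron to carbon in the Lewis adduct of a borane and an imine. The step starts from the Lewis adduct of the borane and the imine, and the B-N bond stays; the saddle point and the path are computed here for that adduct alone, in the gas phase.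

The saddle point and the minima on both sides were optimised at B3LYP-D3(BJ)/def2-SVP, and each other level named below is a single point on those geometries. How high is the barrier for this step? How far does that number differ from level to level? The level is B3LYP-D3(BJ)/def2-SVP in the gas phase, the energies are given in electronic energy and a barrier is counted from the reactant at its lowest located minimum, unless something else is named. At the level of the optimisation, the saddle point stands at a barrier of 24.9 kcal/mol in electronic energy above the reactant at its lowest located minimum at B3LYP-D3(BJ)/def2-SVP in the gas phase. The first single point yields a barrier of 25.1 kcal/mol in electronic energy above the reactant at its lowest located minimum at B3LYP/6-31G(d)//B3LYP-D3(BJ)/def2-SVP in the gas phase. The second yields a barrier of 25.7 kcal/mol in electronic energy above the reactant at its lowest located minimum at M06-2X/6-31G(d)//B3LYP-D3(BJ)/def2-SVP in the gas phase. The third yields a barrier of 25.5 kcal/mol in electronic energy above the reactant at its lowest located minimum at ωB97X-D/def2-TZVP//B3LYP-D3(BJ)/def2-SVP in the gas phase. The fourth yields a barrier of 25.1 kcal/mol in electronic energy above the reactant at its lowest located minimum at ωB97M-V/def2-TZVP//B3LYP-D3(BJ)/def2-SVP in the gas phase.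

What energy separates the two ends of the step, the charged adduct and the neutral product `CB(C)N(C)c1ccc(Br)cc1`? The calculation assigns the step a -37.7 kcal/mol reaction energy in electronic energy between the reactant and the product, each at its lowest located minimum at B3LYP-D3(BJ)/def2-SVP in the gas phase. The first single point brings a -37.7 kcal/mol reaction energy in electronic energy between the reactant and the product, each at its lowest located minimum at B3LYP/6-31G(d)//B3LYP-D3(BJ)/def2-SVP in the gas phase. The second brings a -38.4 kcal/mol reaction energy in electronic energy between the reactant and the product, each at its lowest located minimum at M06-2X/6-31G(d)//B3LYP-D3(BJ)/def2-SVP in the gas phase. The third brings a -39.2 kcal/mol reaction energy in electronic energy between the reactant and the product, each at its lowest located minimum at ωB97X-D/def2-TZVP//B3LYP-D3(BJ)/def2-SVP in the gas phase. The fourth brings a -38.4 kcal/mol reaction energy in electronic energy between the reactant and the product, each at its lowest located minimum at ωB97M-V/def2-TZVP//B3LYP-D3(BJ)/def2-SVP in the gas phase.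

What separates each barrier from the one at the level of the optimisation? Starting with the first single point, in electronic energy in the gas phase, the change from B3LYP-D3(BJ)/def2-SVP to B3LYP/6-31G(d)//B3LYP-D3(BJ)/def2-SVP moves the barrier, counted from the reactant at its lowest located minimum, by 0.2 kcal/mol: the two values count as about the same. For the second, in electronic energy in the gas phase, the change from B3LYP-D3(BJ)/def2-SVP to M06-2X/6-31G(d)//B3LYP-D3(BJ)/def2-SVP moves the barrier, counted from the reactant at its lowest located minimum, by 0.8 kcal/mol: the two values count as about the same. For the third, in electronic energy in the gas phase, the change from B3LYP-D3(BJ)/def2-SVP to ωB97X-D/def2-TZVP//B3LYP-D3(BJ)/def2-SVP moves the barrier, counted from the reactant at its lowest located minimum, by 0.6 kcal/mol: the two values count as about the same. For the fourth, in electronic energy in the gas phase, the change from B3LYP-D3(BJ)/def2-SVP to ωB97M-V/def2-TZVP//B3LYP-D3(BJ)/def2-SVP moves the barrier, counted from the reactant at its lowest located minimum, by 0.2 kcal/mol: the two values count as about the same.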